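`CC(C)(C)O[C:3](=[CH2:2])[CH2:8][O:7][S@:4](C)=O>>CC(C)(C)O[C:3]([CH2:2][S:4](C)(=O)=[O:7])=[CH2:8]`

`C[Si](C)(C)[C:3](=[CH2:2])[CH2:8][O:7][S@@:4](C)=O>>C[Si](C)(C)[C:3]([CH2:2][S:4](C)(=O)=[O:7])=[CH2:8]`

The two reactions shown share their class: either one, taken from left to right as drawn, is a [2,3] rearrangement of an allyl sulfinate to an allyl sulfone.

In both reactions the change is confined to the same five labelled atoms: C2, C3, C8, O7 and S4. On the left-hand side of each stands an allyl sulfinate: C2 is a terminal methylene carbon, double-bonded to C3; C3 is singly bonded to the methylene carbon C8; C8 carries O7; and O7 is singly bonded to S4, which bears a methyl group and an oxo oxygen. On the right-hand side of each stands an allyl sulfone. Here the new bond C2-S4 is present, and C8-O7 is gone. C2-C3 drops to a single bond. C3-C8 rises to a double bond, which leaves C8 as the terminal methylene carbon. O7-S4 rises to a double bond, which gives S4 two oxo oxygens beside its methyl group and C2. The one group changed is the substituent on C3: the tert-butoxy member has it bound through oxygen, the trimethylsilyl member through silicon. On both sides of both reactions it sits directly on C3, an atom whose two carbon-carbon bonds change order, and next to C2, where the bond to S4 forms, and C8, where the bond to O7 breaks.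

The reaction energies compared are electronic ones, for the gas phase; lower means more negative or less positive, and a lower member is named only where the two differ by more than 1.0 kcal/mol; at neither level is a structure relaxed again: reactants and products stand as optimised at B3LYP-D3(BJ)/def2-SVP; right-hand side less left-hand side, taken between the reactant and the product, each at its lowest located minimum: that is either member's reaction energy.

The reaction energies at M06-2X/def2-TZVP are -9.2 kcal/mol (the tert-butoxy member) and -11.0 kcal/mol (the trimethylsilyl member); the trimethylsilyl member's reaction energy is the lower of the two, by 1.8 kcal/mol.

The tert-butoxy member has a reaction energy of -11.2 kcal/mol at ωB97M-V/def2-TZVP, the trimethylsilyl member one of -12.7 kcal/mol; the difference comes to 1.5 kcal/mol, and the lower value belongs to the trimethylsilyl member.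

The difference, the trimethylsilyl member's reaction energy less the tert-butoxy member's, is what a formal exchange would cost or give: the trimethylsilyl member's reaction forwards together with the tert-butoxy member's backwards.

The step from M06-2X/def2-TZVP to ωB97M-V/def2-TZVP changes the reaction energy of the tert-butoxy member by -2.0 kcal/mol and that of the trimethylsilyl member by -1.7 kcal/mol; that takes the difference from -1.8 kcal/mol to -1.5 kcal/mol: a change of 0.3 kcal/mol.

For this class the count runs over 98 pairs, which draw on 66 reactions: the median sizes are 2.0 kcal/mol for the shift of a reaction energy and 0.3 kcal/mol for the change of a difference; in eight pairs out of ten the change stays at 0.5 kcal/mol or less; of 63 pairs with a lower member at M06-2X/def2-TZVP, that member is still the lower at ωB97M-V/def2-TZVP in 58, the other one in none, and the call is too close in 5; the pairs counted for the class include this pair.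

On a further pair from this class, carry the difference at M06-2X/def2-TZVP over unchanged; eight times out of ten the difference at ωB97M-V/def2-TZVP lies within 0.5 kcal/mol of that; the ranking is kept in 58 of 63 ranked pairs; for a single reaction energy the median shift is 2.0 kcal/mol: at least twice a difference's 0.3 kcal/mol; whether either level is right in itself, these counts do not say.

In this pair the difference changes by 0.3 kcal/mol, within the rule's 0.5 kcal/mol; and the trimethylsilyl member keeps the lower reaction energy from M06-2X/def2-TZVP to ωB97M-V/def2-TZVP.

How often such an estimate holds was counted on some computed cases of the class; for further cases it may hold less often.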